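`C[C:9]#[CH:3].C[Si](C)(C)C[S:1][OH:7]>>C[Si](C)(C)C[S@@:1](/[CH:3]=[CH:9]/C)=[O:7]`

`C[C:9]#[CH:3].C1CC1[S:1][OH:7]>>C/[CH:9]=[CH:3]/[S@:1](C1CC1)=[O:7]`

The two reactions shown share their class: either one, taken from left to right as drawn, is a syn addition of a sulfenic acid to an alkyne over five centres, giving the vinyl sulfoxide.

Both reactions start from the same alkyne, with a methyl group on C9 and a hydrogen on the terminal carbon C3. Its partner on the left-hand side is a sulfenic acid, in which the sulfur S1 is bonded to O7 and O7 to H7. On the right-hand side of each reaction stands one molecule, a vinyl sulfoxide, which holds all the atoms of both partners. This product has two bonds that the left-hand side lacks: C9-H7 forms, and C3-S1 forms. One bond is gone: O7-H7 breaks. C9-C3, a triple bond in the alkyne, is a double bond in the product, and the sulfur-oxygen bond, drawn single in the acid, is drawn double in the sulfoxide. The group changed from one member to the other stands on S1. In the (trimethylsilyl)methyl member, S1 bears a methylene carbon, and that carbon carries a silicon atom with three methyl groups. In the cyclopropyl member, S1 bears a carbon of a three-membered ring. On both sides of each reaction, this group is attached directly to S1, an atom whose bonds change.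

Gas phase and electronic energy are common to the four reaction energies; reaction energies are ranked with their signs, the more negative being the lower, and not ranked at 1.0 kcal/mol or less apart; the same structures, those optimised at B3LYP-D3(BJ)/def2-SVP, are used at both levels; a reaction energy is, for both members, the difference between the separate, relaxed molecules of the two sides, left-hand side subtracted from right-hand side.

For the reaction energy at B3LYP-D3(BJ)/def2-SVP the calculation returns -27.1 kcal/mol for the (trimethylsilyl)methyl member and -26.3 kcal/mol for the cyclopropyl member; with a difference of 0.8 kcal/mol no lower member is named.

At ωB97M-V/def2-TZVP the reaction energy of the (trimethylsilyl)methyl member is -30.9 kcal/mol and that of the cyclopropyl member -29.3 kcal/mol; the difference comes to 1.6 kcal/mol, and the lower value belongs to the (trimethylsilyl)methyl member.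

Run the cyclopropyl member's reaction forwards and the (trimethylsilyl)methyl member's backwards, on paper: the energy of that exchange is the cyclopropyl member's reaction energy less the (trimethylsilyl)methyl member's.

Putting ωB97M-V/def2-TZVP in place of B3LYP-D3(BJ)/def2-SVP shifts the (trimethylsilyl)methyl member's reaction energy by -3.8 kcal/mol and the cyclopropyl member's by -3.0 kcal/mol; that takes the difference from +0.8 kcal/mol to +1.6 kcal/mol: a change of 0.8 kcal/mol.

In this class, where 279 pairs of 200 reactions are counted, the median shift of a reaction energy is 4.4 kcal/mol in size, the median change of a difference 0.6 kcal/mol; eight in ten differences change by 1.4 kcal/mol or less; a lower member can be named at B3LYP-D3(BJ)/def2-SVP in 191 pairs: at ωB97M-V/def2-TZVP the same member is lower in 159, the other in none, and the call is too close in 32; the pairs counted for the class include this pair.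

If a further pair from the class is to be judged, the difference at ωB97M-V/def2-TZVP can be put equal to the one at B3LYP-D3(BJ)/def2-SVP, a rule that is off by 1.4 kcal/mol or less eight times out of ten; in 159 of the 191 ranked pairs the lower member stays the same; for a single reaction energy the median shift is 4.4 kcal/mol: at least twice a difference's 0.6 kcal/mol; agreement between the two settings is counted; the accuracy of either level is a separate matter.

This pair: a change of 0.8 kcal/mol in the difference, within the 1.4 kcal/mol that covers eight pairs in ten; at B3LYP-D3(BJ)/def2-SVP no lower member can be named, while at ωB97M-V/def2-TZVP the (trimethylsilyl)methyl member lies lower.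

How often such an estimate holds was counted on some computed cases of the class; for further cases it may hold less often.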